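`N#C[C:5]#[C:4][CH2:3][O:9][S@:1](=O)c1ccccc1`

Note to self, what sits at the reacting atoms of this step, with a cyano group on C5 and a phenyl group on S1: `N#C[C:5]#[C:4][CH2:3][O:9][S@:1](=O)c1ccccc1>>N#C[C:5](=[C:4]=[CH2:3])[S@@:1](=O)(c1ccccc1)=[O:9]`. The step drawn here, read from left to right, is a [2,3] rearrangement of a propargyl sulfinate to an allenyl sulfone. In the reactant, C5 and C4 share a triple bond, and C4 carries no substituent of its own, just its single bond to C3. C3 is a methylene carbon with two hydrogens, bonded to O9. O9 links C3 to S1, the sulfinyl sulfur, and S1 also holds a second oxygen through a double bond. In the product, C3 is a methylene end, C4 is the middle carbon of the allene, and C5 bears the cyano group and S1. S1 is now a sulfone sulfur with two doubly bonded oxygens, one of them O9. C5-S1 forms and C3-O9 breaks. C5-C4 drops to a double bond, C4-C3 rises to a double bond, and O9-S1 rises to a double bond. At the saddle point, S1, O9, C3, C4 and C5 form a ring of five atoms. Nothing was optimised in a solvent model: the gas-phase geometries are kept, and the energy in such a model is computed on them as they are; every barrier is taken from the reactant at its lowest located minimum; the barriers told here are electronic energies, all at B3LYP-D3(BJ)/def2-SVP. From the gas phase to a conductor-like polarizable continuum model of toluene this step's barrier goes from 33.0 kcal/mol to 31.6 kcal/mol; the shift with the change of medium is -1.4 kcal/mol. Looking at all 79 counted steps of this class, this change of medium moves the barrier by -1.0 kcal/mol in the median; -1.6 kcal/mol to -0.7 kcal/mol covers eight of ten steps; this step belongs to those counted and lies within that span. Turning to a further step of this class, the class's rule gives that step's barrier in the conductor-like model of toluene as the one in the gas phase less 1.0 kcal/mol, plus or minus 0.6 kcal/mol (so far does the span reach from its median); the margin tells how well the one medium's barrier can stand in for the other's, nothing on the continuum model's accuracy; at 0.6 kcal/mol the margin is over half of the median's 1.0 kcal/mol: the rule says which way the barrier shifts rather than how far. Worked through for this step, 33.0 kcal/mol less 1.0 kcal/mol equals 32.0 kcal/mol, and the calculation in the conductor-like model of toluene has 31.6 kcal/mol; the gap, 0.4 kcal/mol, lies inside the margin; with nothing taken off the gap would be 1.4 kcal/mol. Oxidised sulfur needs a larger basis than def2-SVP. This step's gas-phase barrier is better taken from ωB97M-V/def2-TZVP, which on the same geometries gives 26.9 kcal/mol.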